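`C[C@@:2]1([CH:4]=O)[CH:3]=[CH:1][CH:7]=[C:6]1[N+](=O)[O-]>>C[C:2]1=[C:6]([N+](=O)[O-])[CH:7]=[CH:1][C@H:3]1[CH:4]=O`

`C[C@@:2]1([CH:4]=O)[CH:3]=[CH:1][CH:7]=[C:6]1Cl>>C[C:2]1=[C:6](Cl)[CH:7]=[CH:1][C@H:3]1[CH:4]=O`

As drawn, from left to right, either reaction is a [1,5]-sigmatropic shift of an acyl group around a cyclopentadiene ring.

What stays the same in both reactions is the carbon frame and the set of bonds that change. Each reactant is a substituted cyclopentadiene, a five-membered carbon ring with two double bonds and one saturated ring carbon. In the nitro member and the chloro member alike, that saturated carbon is C2, which carries a methyl group and a formyl group whose carbon is C4. Going round the ring from C2, the atoms are C3, C1, C7 and C6, with C3 and C1 joined by one double bond and C7 and C6 by the other. In the same step, C4-C3 forms and C4-C2 breaks: the formyl group passes from C2 to the neighbouring ring atom C3, while the methyl group remains on C2. C2-C6 rises to a double bond, and C1-C7 rises to a double bond. C3-C1 drops to a single bond, and C7-C6 drops to a single bond. The one group that is changed stands on C6: a nitro group in the nitro member, a chloro group in the chloro member. C6 is bonded to C2, so this group sits next to a reacting atom. Each product is again a cyclopentadiene, with C3 as the saturated ring carbon, bearing its hydrogen and the formyl group.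

The energies in both media rest on the geometries optimised in the gas phase; two barriers that lie 1.0 kcal/mol or less apart count as too close to call; a barrier means, for both members, the height above the reactant at its lowest located minimum; the barriers are given in electronic energy, all of them at B3LYP-D3(BJ)/def2-SVP. In the gas phase the barrier is 14.4 kcal/mol for the nitro member and 14.0 kcal/mol for the chloro member; with 0.4 kcal/mol between the two, the barriers are too close to call. In a conductor-like polarizable continuum model of acetonitrile, the nitro member has a barrier of 15.4 kcal/mol and the chloro member one of 14.3 kcal/mol: the two lie 1.1 kcal/mol apart, and the chloro member has the lower barrier. Between the gas phase and the conductor-like model of acetonitrile the two barriers move by +1.0 kcal/mol (the nitro member) and +0.3 kcal/mol (the chloro member); taken as the chloro member's barrier less the nitro member's, the gap is -0.4 kcal/mol in the gas phase and -1.1 kcal/mol in the conductor-like model of acetonitrile, a move of 0.7 kcal/mol. Across 119 counted pairs of 98 reactions in this class, a single barrier moves by a median of 0.4 kcal/mol, the gap of a pair by a median of 0.3 kcal/mol, signs left aside; eight of ten gaps stay within 0.7 kcal/mol; taken over the 33 pairs whose gap is called in the gas phase: the same order in the conductor-like model of acetonitrile in 28, the other order in none, too close to call in 5; this pair is one of those counted. Where a further pair of the class comes in, carry the gap over from the gas phase to the conductor-like model of acetonitrile unchanged and allow 0.7 kcal/mol, which covers eight cases of ten; against a gap's 0.3 kcal/mol, a barrier's own median move is 0.4 kcal/mol: more, but not twice as much; these numbers are on the change of medium alone, not on how true the continuum model is. With 0.7 kcal/mol, the move of this pair's gap lies within the allowance of 0.7 kcal/mol; in the gas phase the two are too close to call; in the conductor-like model of acetonitrile the chloro member has the lower barrier.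

How often such an estimate holds was counted on some computed cases of the class; for further cases it may hold less often.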